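Start with the drawing, `CC(C)(C)[C:5](=[O:3])[N-:9][N+:4]#[C:2]c1ccc(F)cc1>>CC(C)(C)[c:5]1[o:3][c:2](-c2ccc(F)cc2)[n:4][n:9]1`, and with the groups around the reacting atoms. C5 carries a tert-butyl group and is the carbonyl carbon, double-bonded to O3 and joined to N9. N9 bears the formal negative charge. Next along the chain, N4 bears the formal positive charge and is triply bonded to C2, and C2 carries the fluorophenyl ring. So the chain runs O3, C5, N9, N4, C2, and you can see that O3 and C2 are its two ends.

What has to happen? One new bond closes the chain: C2-O3 forms. No bond breaks. And the others, as drawn? C5-O3 drops to a single bond, N9-C5 rises to a double bond, and C2-N4 drops to a double bond. The product carries a five-membered ring. The step drawn here, read from left to right, is a ring closure of an N-acyl nitrile imine to a 1,3,4-oxadiazole.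

Now the open questions. How close have the two ends come at the transition state, and how much of the new bond is there? The optimised saddle point has a single imaginary frequency of 194i cm-1. It places C2-O3 at 2.31 Å at the transition state, and the ring closes with C2-O3 at 1.36 Å at the product end of the path.

The charges are IAO charges and the bond orders are of Wiberg's kind, in the IAO basis, at B3LYP-D3(BJ)/def2-SVP. The new contact appears as C2-O3 with a bond order of 0.21 at the transition state. C2-O3 stands at 16% of its change in bond order. What about the three bonds around it? You find N9-C5 with a bond order of 1.22, C2-N4 with a bond order of 2.21 and C5-O3 with a bond order of 1.63.

Has charge shifted on the two ends? Take the carbon end: you find C2 with a charge of 0.09 e at the reactant end of the path, then C2 with a charge of 0.18 e at the transition state. At the oxygen end you find O3 with a charge of -0.48 e at the reactant end of the path, then O3 with a charge of -0.46 e at the transition state.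

Where between reactant and product does this structure lie? This is an early transition state, and the path runs in one stage.

How high is the climb to it? Unless something else is named, barriers are counted from the minimum at the reactant end of the path and given in electronic energy with zero-point energy, in the gas phase, at ωB97M-V/def2-TZVP//B3LYP-D3(BJ)/def2-SVP. The calculation gives this step a barrier of 4.5 kcal/mol in electronic energy with zero-point energy above the minimum at the reactant end of the path at ωB97M-V/def2-TZVP//B3LYP-D3(BJ)/def2-SVP in the gas phase. And where does the step end? It ends with a reaction energy of -41.1 kcal/mol in electronic energy with zero-point energy between the minima at the two ends of the path at ωB97M-V/def2-TZVP//B3LYP-D3(BJ)/def2-SVP in the gas phase.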